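What does the drawing fix before any energy is known? In the reactant `C[BH-:4](C)[N+:7](C(F)(F)F)=[CH2:2]`, boron B4 carries two methyl groups and the hydrogen H4, and it is bonded to N7. N7 stands double-bonded to the methylene end C2 and carries the trifluoromethyl group. The partner `C[BH-:4](C)[N+:7](C1OCCO1)=[CH2:2]` has the same atoms in the same places, with the 1,3-dioxolan-2-yl group on N7, joined through the ring carbon that bears both oxygens. The step itself can be read off as well: `C[BH-:4](C)[N+:7](C(F)(F)F)=[CH2:2]>>C[B:4](C)[N:7](C(F)(F)F)[CH3:2]`. H4-C2 forms and B4-H4 breaks in the same step. The varied group stands on N7, next to C2 and B4, the two atoms that exchange H4.

What should such a group do? The forecaster reasoned that the step should depend on how readily C2 accepts hydride. It expected the three fluorines on one carbon to destabilize the iminium reactant and to make C2 a more electrophilic acceptor. The forecaster judged the acetal carbon of the other group to be a weaker pull on N7, and it expected no special stabilization of that member's transition state. The forecaster concluded that the trifluoromethyl member would have the lower barrier, and it guessed a figure for the gap.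

The level is ωB97M-V/def2-TZVP//B3LYP-D3(BJ)/def2-SVP in the gas phase and the energies are given in electronic energy, unless something else is named; a barrier is counted from the reactant at its lowest located minimum. As for the two barriers, the blind forecast that the trifluoromethyl member would have the lower barrier holds: the barrier in electronic energy above the reactant at its lowest located minimum at ωB97M-V/def2-TZVP//B3LYP-D3(BJ)/def2-SVP in the gas phase for the 1,3-dioxolan-2-yl member, 24.1 kcal/mol, is higher than that for the trifluoromethyl member, 17.8 kcal/mol. The blind forecast of 3.0 kcal/mol for the gap by which the trifluoromethyl member would lie below the other, both barriers taken in electronic energy above the reactant at its lowest located minimum at ωB97M-V/def2-TZVP//B3LYP-D3(BJ)/def2-SVP in the gas phase, came out 3.3 kcal/mol too small. What separates the two members in the calculation? The barrier in electronic energy above the reactant at its lowest located minimum at ωB97M-V/def2-TZVP//B3LYP-D3(BJ)/def2-SVP in the gas phase of the 1,3-dioxolan-2-yl member lies 6.3 kcal/mol above that of the trifluoromethyl member.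

What has to be known next is how each transition state is built. One definition comes in here: by bond order is meant the Wiberg bond order in the IAO basis, at B3LYP-D3(BJ)/def2-SVP. Start at C2, the atom that receives H4. H4-C2 at the transition state of the trifluoromethyl member, 1.91 Å, is shorter than that bond at the transition state of the 1,3-dioxolan-2-yl member, 1.97 Å. And the bond at boron, with the overall progress of the two bonds? The two members are about the same in the B4-H4 distance, the mean share of their change in bond order that the two forming and breaking bonds have made and the synchronicity, all at the transition state. Where on the path do the two saddle points stand? The transition state is early in both members.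

And where does each step end? The reaction energy in electronic energy between the separate, relaxed molecules of the two sides at ωB97M-V/def2-TZVP//B3LYP-D3(BJ)/def2-SVP in the gas phase for the trifluoromethyl member, -48.0 kcal/mol, is lower than that for the 1,3-dioxolan-2-yl member, -40.4 kcal/mol. Does the difference hang on the method behind the energies? The barrier in electronic energy above the reactant at its lowest located minimum at B3LYP-D3(BJ)/def2-SVP in the gas phase for the 1,3-dioxolan-2-yl member, 24.8 kcal/mol, is higher than that for the trifluoromethyl member, 18.4 kcal/mol.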